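The question: which bond changes carry the ketene `COC(C)=C=O` and the aldehyde `O=Cc1ccc(C(F)(F)F)cc1` into `CO[C@]1(C)C(=O)O[C@H]1c1ccc(C(F)(F)F)cc1`, and how high is the barrier on the way?

The step as drawn is `CO[C:5](C)=[C:9]=O.FC(F)(F)c1ccc([CH:2]=[O:8])cc1>>CO[C@:5]1(C)[C:9](=O)[O:8][C@H:2]1c1ccc(C(F)(F)F)cc1`. On the ketene side, C5 carries a methoxy group and a methyl group and is double-bonded to C9. C9 has one further neighbour, a terminal oxygen joined by a second double bond. On the aldehyde side, C2 carries one hydrogen and a benzene ring and is double-bonded to O8. The trifluoromethyl group stands on that ring in the para position to C2. Each partner brings a double bond to the step: C5-C9 from the ketene and C2-O8 from the aldehyde. Two bonds form, C5-C2 and C9-O8. C5-C9 drops to a single bond, and C2-O8 drops to a single bond. C9 keeps its terminal oxygen as a carbonyl group. The methoxy group, the methyl group and the benzene ring are drawn unchanged on both sides. The drawn product contains a four-membered ring with one oxygen in it. The step drawn here, read from left to right, is a [2+2] cycloaddition of a ketene with a carbonyl compound to a beta-lactone.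

Two matters stay open from the drawing alone: the place of the transition state along the path, and the order in which the new bonds form. For the numbers that answer them, energies are given in electronic energy at B3LYP-D3(BJ)/def2-SVP in the gas phase, unless something else is named, and a barrier is counted from the complex of the two partners. Bond orders are Wiberg bond orders in the IAO basis.

The atoms to look at are C5 and C2, then C9 and O8: 2% into the stretch of the path in which the bonds change, the electronic energy at B3LYP-D3(BJ)/def2-SVP in the gas phase stands at 15.2 kcal/mol above the complex of the two partners; C5-C2 is 2.79 Å long (bond order 0.04), C9-O8 is 2.27 Å long (0.10).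

Where does the transition state lie? The transition state comes at 20% of the stretch of the path in which the bonds change. Judged by how far the bond changes have come, the transition state is early. For this step the calculation finds a barrier of 19.0 kcal/mol in electronic energy above the complex of the two partners at B3LYP-D3(BJ)/def2-SVP in the gas phase. Beside it stands a barrier of 22.0 kcal/mol in electronic energy above the complex of the two partners at ωB97M-V/def2-TZVP//B3LYP-D3(BJ)/def2-SVP in the gas phase.

Do C5-C2 and C9-O8 change together or one after the other? Along the path C5-C2 lags behind C9-O8. In figures, C9-O8 is half changed at 26% of the stretch of the path in which the bonds change, and C5-C2 is half changed at 55% of that stretch. Along the path the bonds change in one stage.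

Now look once more at the pairs C5-C2 and C9-O8: 25% into the stretch of the path in which the bonds change, the electronic energy at B3LYP-D3(BJ)/def2-SVP in the gas phase stands at 18.1 kcal/mol above the complex of the two partners; C5-C2 is 2.54 Å long (bond order 0.21), C9-O8 is 1.75 Å long (0.50).

At 25% of that stretch the path is not yet at its end: the energy there lies 47.4 kcal/mol above the minimum at the product end of the path. The whole step comes with a reaction energy in electronic energy between the minima at the two ends of the path at B3LYP-D3(BJ)/def2-SVP in the gas phase that comes to -29.3 kcal/mol.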